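When `O=C=CBr` and `COc1ccccc1C=O` join to a four-membered lactone, what separates the path to the trans lactone from the path to the cis lactone?

Both paths start from the same two molecules and change the same four bonds. In `O=[C:3]=[CH:2]Br` the atom C2 carries the bromine and one hydrogen and is doubly bonded to C3, which is doubly bonded to its oxygen in turn. In `COc1ccccc1[CH:4]=[O:6]` the aldehyde carbon C4 stands on the aromatic ring, next to the ring position with the methoxy group, and is doubly bonded to O6. Anyone holding the two structures can say which atoms must meet: C2 with C4, and C3 with O6. Each new bond links an atom of one molecule to an atom of the other. Two bonds form: C2-C4 is one new bond, C3-O6 the other. C2-C3 drops to a single bond, and C4-O6 drops to a single bond. The ring that closes contains C2, C3, O6 and C4. C3 keeps its outer oxygen, C2 keeps its bromine and hydrogen, and C4 keeps its hydrogen and the aromatic ring. The methoxy group stands on no changing bond.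

Written with atom labels, the reactions are `O=[C:3]=[CH:2]Br.COc1ccccc1[CH:4]=[O:6]>>COc1ccccc1[C@@H:4]1[C@@H:2](Br)[C:3](=O)[O:6]1` for the trans lactone and `O=[C:3]=[CH:2]Br.COc1ccccc1[CH:4]=[O:6]>>COc1ccccc1[C@H:4]1[C@@H:2](Br)[C:3](=O)[O:6]1` for the cis lactone. The products are `COc1ccccc1[C@H:4]1[O:6][C:3](=O)[C@@H:2]1Br` and `COc1ccccc1[C@@H:4]1[O:6][C:3](=O)[C@@H:2]1Br`: the same atoms are joined in the same order, and as drawn the two part at the configuration of C4 alone. The fork, then, lies in arrangement: the list of bonds is one list.

Three questions are open. How far has each new bond come at each transition state? What barrier does each path have from the common starting point? And which feature of the transition states goes with the barrier in this pair?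

Progress at a transition state can be read in two forms, the distance between the atoms and the bond order, and by bond order is meant the Wiberg bond order in the IAO basis, at B3LYP-D3(BJ)/def2-SVP. Take the trans lactone path to its transition state. The optimised structure shows lengths of 2.55 Å for C2-C4 and 1.57 Å for C3-O6 at the transition state of the trans lactone path. C2-C4 has covered 22% of the way to its product bond order, and C3-O6 has covered 60% of the way to its product bond order. Which of the two new bonds has come further on this path? At the transition state of the trans lactone path, C3-O6 is further along than C2-C4. Where does this saddle point stand on the way from reactants to product? The transition state of the trans lactone path is central.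

Now the other branch. Its optimised structure shows lengths of 2.51 Å for C2-C4 and 1.66 Å for C3-O6 at the transition state of the cis lactone path. C2-C4 has covered 20% of the way to its product bond order, and C3-O6 has covered 52% of the way to its product bond order. Which new bond has come further here? At the transition state of the cis lactone path, C2-C4 is less advanced than C3-O6. And the place of this saddle point on the way? The transition state of the cis lactone path is early.

Both barriers come next. Barriers are counted from the separated molecules; unless something else is named they are given in electronic energy, in the gas phase, at ωB97M-V/def2-TZVP//B3LYP-D3(BJ)/def2-SVP. In the calculation, going from the cis lactone path to the trans lactone path lowers the barrier in electronic energy above the separated molecules at ωB97M-V/def2-TZVP//B3LYP-D3(BJ)/def2-SVP in the gas phase by 3.2 kcal/mol, from 17.9 kcal/mol to 14.7 kcal/mol. The verdict on the fork: the trans lactone path is favoured over the cis lactone path, of the paths computed. A second pair of barriers stands beside these: the barrier in electronic energy above the separated molecules at B3LYP-D3(BJ)/def2-SVP in the gas phase on the cis lactone path, 11.8 kcal/mol, is higher than that on the trans lactone path, 8.0 kcal/mol. How do the two products compare? The reaction energy in electronic energy between the separate, relaxed molecules of the two sides at ωB97M-V/def2-TZVP//B3LYP-D3(BJ)/def2-SVP in the gas phase on the cis lactone path, -35.6 kcal/mol, and that on the trans lactone path, -35.8 kcal/mol, are about the same.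

Where do the two transition states differ in their bonds? Start with the new bond at C4. C2-C4 at the transition state of the trans lactone path, 2.55 Å, is longer than that bond at the transition state of the cis lactone path, 2.51 Å, and the share of its change in bond order that C2-C4 has made at the transition state of the cis lactone path, 20%, and that at the transition state of the trans lactone path, 22%, are about the same. Then the new bond at O6. C3-O6 at the transition state of the trans lactone path, 1.57 Å, is shorter than that bond at the transition state of the cis lactone path, 1.66 Å, and the share of its change in bond order that C3-O6 has made at the transition state of the trans lactone path, 60%, is larger than that at the transition state of the cis lactone path, 52%.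

Does the C3-O6 distance at the transition state go along with the barrier in this pair?

In this pair the lower barrier in electronic energy above the separated molecules at ωB97M-V/def2-TZVP//B3LYP-D3(BJ)/def2-SVP in the gas phase goes with the shorter C3-O6 distance at the transition state.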